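In `C=[CH:6][N:7]=[C:1]=O>>C=[C:6]=[N:7][CH:1]=O`, the bond C1-H6 has to be made and the bond C6-H6 has to be broken. The steps classed with this one are steps that start from one molecule, taken from two public data sets and computed anew; they share one pattern of bonds with it: a carbon-hydrogen bond forms, a carbon-hydrogen bond breaks, a carbon-nitrogen single bond becomes a double bond and a carbon-nitrogen double bond becomes a single bond. Membership goes by the changing bonds and by which of them share an atom, not by what else the molecule bears; the largest member has 8 non-hydrogen atoms. The reactant, `C=[CH:6][N:7]=[C:1]=O`, is vinyl isocyanate, an open chain of five non-hydrogen atoms. At one end stands a methylene group, joined by a double bond to C6. C6 bears H6, its one hydrogen, and a single bond to N7. N7 stands between C6 and C1, bears no hydrogen and is double-bonded to C1. C1 carries no hydrogen in the reactant; its second double bond goes to the oxygen at the other end of the chain. At the saddle point C6, N7, C1 and H6 form a ring of four atoms. In the same step C6-N7 rises to a double bond and N7-C1 drops to a single bond. The product, `C=[C:6]=[N:7][CH:1]=O`, is a ketenimine with a formyl group on nitrogen: C6 bears two double bonds, one to the methylene carbon and one to N7, and C1 bears the former H6 beside its oxygen. One level throughout, B3LYP-D3(BJ)/def2-SVP, gas phase, geometries and harmonic frequencies included; in this class one molecule passes through the saddle point; each barrier is taken from the minimum at the reactant end of the path. No vibration is ever at rest; what all of them keep at absolute zero is the zero-point energy, and its change enters the barrier. For this step the calculation gives 85.4 kcal/mol in electronic energy and 81.1 kcal/mol with zero-point energy: its correction is -4.3 kcal/mol. -3.9 kcal/mol is the median correction over 46 of the class's steps, and -4.9 kcal/mol to -3.4 kcal/mol holds four in five of them; the step told here lies inside that range. Taking 3.9 kcal/mol off the electronic barrier of each of these steps gave the one with zero-point energy to within 1.0 kcal/mol in at least four cases in five: the margin to keep. Checked on this step itself: 81.5 kcal/mol from the rule, 81.1 kcal/mol from the calculation, a distance of 0.4 kcal/mol, inside the margin.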